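`O=[c:2]1[o:9][c:4](-c2ccc(-c3ccco3)cc2)[n:3][s:1]1`

Groups at the reacting atoms, read straight off the drawing: C4 carries a benzene ring, and that ring has a furan ring at its para position, joined through the furan carbon next to the furan oxygen; C2 carries an exocyclic carbonyl oxygen; S1, N3 and O9 carry no substituent. The reaction as drawn: `O=[c:2]1[o:9][c:4](-c2ccc(-c3ccco3)cc2)[n:3][s:1]1>>O=[C:2]=[O:9].c1coc(-c2ccc([C:4]#[N+:3][S-:1])cc2)c1`. As drawn, from left to right, this step is a loss of carbon dioxide from a 1,3,4-oxathiazol-2-one to a nitrile sulfide.

The reactant is a neutral five-membered heterocycle. Going round it, S1 is bonded to C2 and N3, C2 to O9, O9 to C4, and C4 to N3. With the bonds written out as localised, C4 and N3 share a double bond, and C2 has its double bond to the exocyclic oxygen. C2 is therefore a carbonyl carbon with oxygen on one side and sulfur on the other, and C4 is a carbon holding nitrogen, oxygen and the aryl group.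

Two ring bonds break: C4-O9 and S1-C2. Cutting these two takes the ring apart into two fragments. One holds C2, O9 and the exocyclic oxygen, and there C2-O9 rises to a double bond, leaving C2 in carbon dioxide with two double-bonded oxygens. The other holds S1, N3, C4 and the aryl group. In this product C4-N3 is drawn as a triple bond, N3 has a formal positive charge, and S1 is terminal with a formal negative charge. The sulfur-nitrogen bond is present on both sides of the arrow.

Electronic energies in the gas phase, barriers from the reactant at its lowest located minimum; both levels on geometries from B3LYP-D3(BJ)/def2-SVP. Between B3LYP-D3(BJ)/def2-SVP and ωB97M-V/def2-TZVP this step's barrier moves by +7.8 kcal/mol: from 33.5 kcal/mol to 41.3 kcal/mol. The class's own record, 97 steps computed alike: a median move of +7.5 kcal/mol, eight of ten from +6.5 kcal/mol to +8.0 kcal/mol: this step lies inside that span. The barrier at B3LYP-D3(BJ)/def2-SVP with the class's median added came within 1.0 kcal/mol of the barrier at ωB97M-V/def2-TZVP in eight of ten or more of these steps: allow for as much on a next step of the class. On this step itself 33.5 kcal/mol with the median added gives 41.0 kcal/mol, 0.3 kcal/mol from the 41.3 kcal/mol at ωB97M-V/def2-TZVP: within that allowance.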